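As drawn, `O=c1o[cH:4][cH:3][cH:6][cH:9]1.c1coc([C:1]#[CH:5])c1>>O=C1O[C@H:4]2[CH:3]=[CH:6][C@@H:9]1[C:1](c1ccco1)=[CH:5]2` places the ring oxygen on C4 and the carbonyl carbon of the ring on C9 in one molecule, and a furan ring on C1 in the other. The step drawn here, read from left to right, is a Diels-Alder reaction of a 2-pyrone with an alkyne. The pyrone `O=c1[cH:9][cH:6][cH:3][cH:4]o1` is a cyclic lactone. Its reacting atoms C4 and C9 each carry one hydrogen. The other molecule, `[CH:5]#[C:1]c1ccco1`, is a terminal alkyne: C1 is its inner carbon, bonded to the furan ring through the ring carbon beside the furan oxygen, and C5 is its end carbon, which carries one hydrogen. One molecule stands on the product side, `O=C1O[C@H:4]2[CH:3]=[CH:6][C@@H:9]1[C:1](c1ccco1)=[CH:5]2`, a bicyclic lactone with C4 and C9 as bridgeheads. Two bonds are new there. C9-C1 forms between the carbon beside the carbonyl group and the alkyne carbon that bears the furan ring, and C4-C5 forms between the carbon beside the ring oxygen and the end carbon of the alkyne. No bond is gone outright between any two atoms; the changes elsewhere are changes of drawn bond type. C1-C5, a triple bond in the alkyne, is a double bond in the product. C3-C4 and C9-C6 drop to single bonds, and C6-C3 rises to a double bond. C4 and C9 are drawn as stereocentres in the product. Throughout this class two molecules become one; the geometries, the harmonic frequencies and the energies all come from one level, B3LYP-D3(BJ)/def2-SVP in the gas phase; both reaction energies are differences between the separate, relaxed molecules of the two sides, product side less reactant side. For this step the calculation gives a reaction energy of -39.7 kcal/mol in electronic energy and of -35.5 kcal/mol with zero-point energy: its correction is +4.2 kcal/mol. Every vibration keeps some energy even at absolute zero, its zero-point energy; two molecules end as one, so free motion has turned into further vibrations, and the product side holds more zero-point energy. Class aside, over 22,029 computed steps in which two molecules become one, none larger than 28 non-hydrogen atoms, the corrections centre on a median of +4.5 kcal/mol, with four in five between +3.4 kcal/mol and +5.6 kcal/mol; without a class to go by, the estimate is the electronic reaction energy plus 4.5 kcal/mol, give or take 1.1 kcal/mol. That margin comes from the classes counted, most of them cycloadditions, and holds less often outside them. Counting this class alone, 389 steps give a median correction of +4.1 kcal/mol, four in five between +3.7 kcal/mol and +4.6 kcal/mol; the step told here stands inside that range. Knowing the class sharpens the estimate: add 4.1 kcal/mol to the electronic reaction energy of a further step to reach the one with zero-point energy, margin 0.5 kcal/mol (how far that range reaches from its median); the margins told here describe the correction's spread, not the reaction energy's accuracy. For this step the coarser estimate is -35.2 kcal/mol, the computed value -35.5 kcal/mol: 0.3 kcal/mol away, inside the coarser rule's margin of 1.1 kcal/mol. By the class's median, -39.7 kcal/mol plus 4.1 kcal/mol, the estimate for this step is -35.6 kcal/mol: a gap of 0.1 kcal/mol to the computed -35.5 kcal/mol, inside the class's margin of 0.5 kcal/mol; of the two the class's rule lands nearer.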